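Which carbon of the alkene takes the oxygen when these two partners close a ring? One partner is `FC(F)(F)[C:2]#[N+:8][O-:5]`, a three-atom chain of C2, N8 and O5 with a trifluoromethyl group on C2. N8 carries the positive formal charge and O5 the negative one. The other partner is `C/[CH:1]=[CH:9]/c1ccncc1`, an alkene with a methyl group on C1 and a pyridine ring on C9.

The chain can meet the alkene in two ways. Path 1 is `FC(F)(F)[C:2]#[N+:8][O-:5].C/[CH:1]=[CH:9]/c1ccncc1>>C[C@H:1]1[C:2](C(F)(F)F)=[N:8][O:5][C@@H:9]1c1ccncc1`: C2-C1 forms and O5-C9 forms. Here the oxygen ends up bonded to the carbon with the pyridine ring. Path 2 is `FC(F)(F)[C:2]#[N+:8][O-:5].C/[CH:1]=[CH:9]/c1ccncc1>>C[C@@H:1]1[O:5][N:8]=[C:2](C(F)(F)F)[C@H:9]1c1ccncc1`: C2-C9 forms and O5-C1 forms. Here the oxygen ends up bonded to the carbon with the methyl group.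

Each path forms two bonds and closes a five-membered ring. Walking round the ring from oxygen, path 1 reads O5, C9, C1, C2, N8, and path 2 reads O5, C1, C9, C2, N8. The two products are isomers with the same ring atoms joined in a different sequence. On either path, C1-C9 drops to a single bond. C2-N8 is drawn triple in the chain and double in the ring, and O5-N8 is drawn single on both sides. The pyridine ring, the methyl group and the trifluoromethyl group stay as drawn.

That leaves three things to settle. How far have the new bonds come at each transition state? How high is each barrier? Can the two paths be told apart?

To track the bonds, a word on the yardstick: the bond orders are of Wiberg's kind, in the IAO basis, at B3LYP-D3(BJ)/def2-SVP. On path 1, the five reacting atoms form a ring at the transition state. In the calculation, C2-C1 has covered 30% of the way to its product bond order at the transition state of path 1, and O5-C9 has covered 17% of the way to its product bond order. Path 2 also has a ring of five reacting atoms at its transition state. Here C2-C9 has covered 29% of the way to its product bond order at the transition state of path 2, and O5-C1 has covered 22% of the way to its product bond order.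

Now the heights of the two paths. Energies are given in electronic energy at ωB97M-V/def2-TZVP//B3LYP-D3(BJ)/def2-SVP in the gas phase and a barrier is counted from the separated molecules, unless something else is named. Both paths start from the same two molecules, and in the calculation the barrier in electronic energy above the separated molecules at ωB97M-V/def2-TZVP//B3LYP-D3(BJ)/def2-SVP in the gas phase on path 2, 10.1 kcal/mol, and that on path 1, 11.0 kcal/mol, are about the same. Put as a single gap, the barrier in electronic energy above the separated molecules at ωB97M-V/def2-TZVP//B3LYP-D3(BJ)/def2-SVP in the gas phase of path 1 and that of path 2 lie 0.9 kcal/mol apart, which counts as about the same. On the question of the oxygen, path 2 and path 1 lie too close to name a winner.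

What can be said of the two transition states side by side? Where do they stand along the way? The transition state is early in both paths. How much bond change has each one made on average? The mean share of their change in bond order that the two forming bonds have made at the transition state of path 2, 26%, and that at the transition state of path 1, 24%, are about the same. How evenly do the two new bonds move at each one? The synchronicity at the transition state of path 2, 0.86, is larger than that at the transition state of path 1, 0.72.

And the two ring products? The reaction energy in electronic energy between the separate, relaxed molecules of the two sides at ωB97M-V/def2-TZVP//B3LYP-D3(BJ)/def2-SVP in the gas phase on path 1, -54.3 kcal/mol, is higher than that on path 2, -55.5 kcal/mol.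

Last comes the same question asked of the method used for the geometries: the barrier in electronic energy above the separated molecules at B3LYP-D3(BJ)/def2-SVP in the gas phase on path 2, 5.6 kcal/mol, and that on path 1, 5.2 kcal/mol, are about the same.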